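`COC(=O)[N-:1][N+:8](C)=[CH2:4].C[C:2](C=O)=[CH2:9]>>COC(=O)[N:1]1[N:8](C)[CH2:4][CH2:9][C@:2]1(C)C=O`

`COC(=O)[N-:1][N+:8](C)=[CH2:4].CC(=O)[C:2](C)=[CH2:9]>>COC(=O)[N:1]1[N:8](C)[CH2:4][CH2:9][C@:2]1(C)C(C)=O`

One class holds both reactions shown: taken from left to right as drawn, either one is a 1,3-dipolar cycloaddition of an azomethine imine to an alkene.

The single change between the two structures is the group on C2: formyl in the formyl member, acetyl in the acetyl member. The left-hand side of each reaction holds two separate molecules. One is the same in both members: a chain of N1, N8 and C4, with a negative formal charge on N1, which bears a methoxycarbonyl group, and a positive formal charge on N8, which bears a methyl group and is double-bonded to the methylene carbon C4. The other is an alkene whose C2 carries a methyl group and the varied group, and whose C9 is a terminal methylene. The right-hand side of each reaction is one neutral molecule with a five-membered ring of N1, N8, C4, C9 and C2. Two bonds are new there, C4-C9 and N1-C2. C4-N8 drops to a single bond, C9-C2 drops to a single bond, and the formal charges on N1 and N8 are gone. The formyl or acetyl group stands on C2, an atom whose bonds change: on the left-hand side on a carbon of the double bond, on the right-hand side on the ring carbon bonded to N1.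

The four reaction energies are computed at B3LYP-D3(BJ)/def2-SVP for the gas phase; the structures of reactants and products were optimised once, at B3LYP-D3(BJ)/def2-SVP, and their harmonic frequencies come from that level too; lower means further towards the negative; at 1.0 kcal/mol or less apart, two reaction energies are too close to call; right-hand side less left-hand side, taken between the separate, relaxed molecules of the two sides: that is either member's reaction energy; in the zero-point-corrected energy each molecule's electronic energy is raised by the zero-point energy of its harmonic vibrations.

In electronic energy, -46.2 kcal/mol is computed as the reaction energy of the formyl member, -49.3 kcal/mol as that of the acetyl member; the difference comes to 3.1 kcal/mol, and the lower value belongs to the acetyl member.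

The formyl member has a reaction energy of -41.9 kcal/mol in the zero-point-corrected energy, the acetyl member one of -44.8 kcal/mol: the acetyl member is lower in reaction energy by 2.9 kcal/mol.

Subtracting the formyl member's reaction energy from the acetyl member's gives the energy of a formal exchange: the acetyl member's reaction forwards, the formyl member's backwards.

Between electronic energy and the zero-point-corrected energy the shifts in reaction energy are +4.3 kcal/mol for the formyl member, +4.5 kcal/mol for the acetyl member; with its sign, the difference is -3.1 kcal/mol before and -2.9 kcal/mol after the change, 0.2 kcal/mol apart.

For this class the count runs over 288 pairs, which draw on 303 reactions: 0.2 kcal/mol is the median size of a difference's change, 4.9 kcal/mol that of a reaction energy's shift; in eight pairs out of ten the change is 0.5 kcal/mol or less; for the 200 pairs that can be ranked in electronic energy, the ranking in the zero-point-corrected energy is the same in 184, reversed in none and too close to call in 16; this pair is one of the pairs counted for the class.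

For a pair of the class that was not counted, take the difference in the zero-point-corrected energy to be its value in electronic energy: within 0.5 kcal/mol of that value eight times out of ten; in 184 of the 200 ranked pairs the lower member stays the same; single reaction energies are shifted at least twice as much, 4.9 kcal/mol against 0.2 kcal/mol in the median; agreement between the two settings is counted; the accuracy of the harmonic treatment is a separate matter.

This pair's own difference changes by 0.2 kcal/mol between the two settings, within the rule's 0.5 kcal/mol; the ranking is the same both times: the acetyl member lies lower in electronic energy and in the zero-point-corrected energy.

How often such an estimate holds was counted on some computed cases of the class; for further cases it may hold less often.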